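The first thought of somebody holding only the structures goes to the named atoms: `CC(N)(C[CH2:3][CH2:9][OH:6])[C:1](O)=[O:5]>>CC1(N)C[CH2:3][C:1]1(O)[OH:5].[O:6]=[CH2:9]`. On the left stands one carbon carrying a methyl group, an amino group, a carboxylic acid group and a three-carbon chain that ends in a hydroxyl group. On the right, C3 is bonded to C1, a four-membered carbon ring is closed, C1 bears two hydroxyl groups, and C9 and O6 have left as formaldehyde. Two bonds form, C3-C1 and O5-H6, and two break, C9-C3 and O6-H6. C9-O6 rises to a double bond, and C1-O5 drops to a single bond.

The forecaster pictured one fragmentation through a ring of six atoms. In that motion H6 would cross from O6 to O5, C9-C3 would break and C3 would close onto C1. The forecaster argued that this would be a poor trade. A strong carbon-carbon bond would go, and only a small ring would come back for it. The diol carbon at C1 would be much less stabilized than the acid it would replace. C3 would also be a weak attacker, a simple primary carbon with no polarizing group beside it. The carbon carrying the amino group might hold the chain compact, but that help should fall short of the lost bond strength. The forecaster concluded that the whole step would run uphill. The transition state should then be late and look like the products, with the hydrogen already closer to O5 than to O6. The forecaster judged that the cost of the small ring would come on top of the barrier of an ordinary fragmentation of this kind. It guessed one length for each of O5-H6 and O6-H6 and one figure for the barrier.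

Now to the computed structures, beginning with the hydrogen that has to travel. In the reactant the hydroxyl group has O6-H6 measuring 0.97 Å at the reactant end of the path. The optimised transition state has O6-H6 measuring 1.31 Å at the transition state. The forecast of 1.28 Å for O6-H6 was 0.03 Å too short, which counts as a hit. On the receiving oxygen the same structure has O5-H6 measuring 1.10 Å, and the forecast of 1.15 Å for O5-H6 was 0.05 Å too long, which counts as a hit. In the product the new hydroxyl group has O5-H6 measuring 0.98 Å at the product end of the path.

Next comes the carbon frame. The bond to the departing carbon begins with C9-C3 measuring 1.53 Å at the reactant end of the path, and the transition state has C9-C3 measuring 2.31 Å at the transition state. The new ring bond has C3-C1 measuring 2.18 Å, and the product has C3-C1 measuring 1.55 Å at the product end of the path.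

Lengths leave open how far each bond has come, and bond orders help with that. By bond order is meant the Wiberg bond order in the IAO basis, by charge the IAO charge, at B3LYP-D3(BJ)/def2-SVP. The bond order of O5-H6 at the transition state, 0.53, is larger than that of C3-C1, 0.41. The bond order of C9-C3 at the transition state, 0.35, and that of O6-H6, 0.32, are about the same. The two carbon-oxygen bonds that change show a bond order of 1.54 for C9-O6 at the transition state and a bond order of 1.29 for C1-O5. At the formaldehyde end, the reactant has C9 with a charge of -0.02 e at the reactant end of the path and the transition state has C9 with a charge of 0.09 e at the transition state.

For the new carbon-carbon bond, C3-C1 has covered 43% of the way to its product bond order. O5-H6, C9-C3 and O6-H6 are about equally far along at the transition state. The four forming and breaking bonds have made 60% of their change in bond order on average at the transition state. The path runs in one stage, and the blind forecast that the transition state would be late holds: the transition state is late.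

That leaves the energy, the figure a chemist planning this step wants. Unless something else is named, an energy here is an electronic energy at ωB97M-V/def2-TZVP on geometries from B3LYP-D3(BJ)/def2-SVP in the gas phase, and a barrier is counted from the minimum at the reactant end of the path. The step carries a reaction energy of 34.4 kcal/mol in electronic energy between the minima at the two ends of the path at ωB97M-V/def2-TZVP//B3LYP-D3(BJ)/def2-SVP in the gas phase. The climb to the transition state comes out as an 80.6 kcal/mol barrier in electronic energy above the minimum at the reactant end of the path at ωB97M-V/def2-TZVP//B3LYP-D3(BJ)/def2-SVP in the gas phase. The blind forecast of 55.0 kcal/mol for the barrier in electronic energy above the minimum at the reactant end of the path at ωB97M-V/def2-TZVP//B3LYP-D3(BJ)/def2-SVP in the gas phase was 25.6 kcal/mol too low.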